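What has to happen to the bonds in `C1C[C:6](=[CH2:2])[C:5]1=[CH2:8].C[CH:4]=[S:1]>>C[C@@H:4]1[CH2:8][C:5]2=[C:6](CC2)[CH2:2][S:1]1`, and what barrier does this step have?

The step drawn here, read from left to right, is a hetero-Diels-Alder reaction of a diene with a thiocarbonyl compound.

Two new bonds have to be made: C8-C4 forms between a methylene end of the diene and the thiocarbonyl carbon, and C2-S1 forms between the other methylene end and sulfur. The diene is a four-membered carbon ring with a methylene group on each of two neighbouring ring atoms: C5 bears C8, and C6 bears C2. Its partner is a thioaldehyde, in which C4 carries a methyl group and a hydrogen and is double-bonded to S1. C8-C5 drops to a single bond, C6-C2 drops to a single bond, C4-S1 drops to a single bond, and C5-C6 rises to a double bond. New in the product is a six-membered ring containing S1, fused to the four-membered ring at C5-C6; C4 now bears S1 and C8 beside its methyl group and hydrogen.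

Counted from the separated molecules: electronic energies, gas phase, geometries from B3LYP-D3(BJ)/def2-SVP throughout. 8.3 kcal/mol at M06-2X/def2-TZVP, 10.0 kcal/mol at ωB97M-V/def2-TZVP: this step's barrier moves by +1.7 kcal/mol between the two. The median move among 148 steps of its class computed alike is +0.6 kcal/mol; between -0.5 kcal/mol and +1.2 kcal/mol fall eight of ten moves: this step lies over the upper end of that span. The class moves by +0.6 kcal/mol in the median, by less than its allowance; on a single step the median may help or not; the ωB97M-V/def2-TZVP barrier of a next step computed alike is estimated from its M06-2X/def2-TZVP barrier by adding the class's median, and 1.1 kcal/mol is the allowance: the sum lay that near in eight of ten or more of the steps counted. The bare distance between this step's two barriers is 1.7 kcal/mol; once the median is added the distance is 1.1 kcal/mol (the sum: 8.9 kcal/mol): within the allowance; the allowance is the longer of the span's two sides from the median, so a step beyond the end nearer the median can still lie within the allowance. This step does not belong to the 148 steps counted.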